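Look, all of you, at what sits on the reacting carbons in the reaction as drawn: `CC(=O)[C:1]#[N+:8][O-:3].CCN(C)[C:4]#[N:5]>>CCN(C)[c:4]1[o:3][n:8][c:1](C(C)=O)[n:5]1`. As drawn, from left to right, this step is a 1,3-dipolar cycloaddition of a nitrile oxide to a cyano group. What do you see on C1? It carries an acetyl group, whose carbonyl carbon is bonded directly to C1, and on its other side it has a triple bond to N8. In `CC(=O)[C:1]#[N+:8][O-:3]`, N8 bears the formal plus charge and O3, bonded to N8, bears the formal minus charge. And on C4? In `CCN(C)[C:4]#[N:5]`, C4 is bonded to an amino nitrogen bearing an ethyl and a methyl group, and it is triply bonded to N5. Which new bonds must you draw? Two bonds form: C1-N5 joins the nitrile oxide carbon to the cyano nitrogen, and O3-C4 joins the oxygen to the cyano carbon. C1-N8 drops to a double bond, and N5-C4 drops to a double bond. What do you get? You get `CCN(C)[c:4]1[n:5][c:1](C(C)=O)[n:8][o:3]1`, a five-membered ring of O3, N8, C1, N5 and C4, with no formal charges. The acetyl group stands on C1, between the ring atoms N8 and N5, and the amino group stands on C4, between N5 and O3. The geometries are those optimised in the gas phase, and a solvent model enters by single-point energies on them; all barriers rest on electronic energies from B3LYP-D3(BJ)/def2-SVP; barriers are heights above the separated molecules. This step's barrier stands at 5.5 kcal/mol in the gas phase and at 10.6 kcal/mol in a conductor-like polarizable continuum model of acetonitrile: the change of medium shifts the barrier by +5.1 kcal/mol. Among the steps counted for the class, 66 in all, this change of medium moves the barrier by +3.7 kcal/mol in the median; +2.7 kcal/mol to +5.1 kcal/mol covers eight of ten steps; this step, itself counted, lies at the upper edge of that span. With a further step of the class in view, its barrier in the gas phase plus 3.7 kcal/mol stands for the one in the conductor-like model of acetonitrile, the margin being 1.4 kcal/mol, the span's greatest distance from the median; the margin speaks of the shift alone and leaves open whether the continuum model is right. Carried out on this step, the rule gives 5.5 kcal/mol plus 3.7 kcal/mol, that is 9.2 kcal/mol; in the conductor-like model of acetonitrile the calculation finds 10.6 kcal/mol, so that 1.4 kcal/mol lies between the two, inside the margin; with nothing added the gap would be 5.1 kcal/mol.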